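The groups at the reacting atoms can be read off the labelled reaction: `C1C[C:3](=[O+:1][O-:6])C1.CC(C)CC[SH:7]>>CC(C)CC[S:7][C:3]1([O:1][OH:6])CCC1`.

As drawn, from left to right, this step is an addition of the S-H bond of a single thiol molecule across a carbonyl oxide, computed in the gas phase.

What is the left-hand partner? It is a carbonyl oxide built on a four-membered ring of carbons. C3 is a ring atom flanked by two methylene groups, and it carries a double bond to O1. O1 bears a formal positive charge and is bonded to the terminal O6, which bears a formal negative charge.

What does the thiol bring? Its sulfur, S7, holds H7 and a chain of two methylene groups that ends in a carbon bearing two methyl groups.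

What stands on the right-hand side? One molecule, `CC(C)CC[S:7][C:3]1([O:1][OH:6])CCC1`, a hydroperoxide and a sulfide at the same carbon. C3 carries S7 and O1, each through a single bond, and O6 at the end of the oxygen chain bears H7. Neither oxygen has a formal charge here.

Which bonds differ between the two sides? C3-S7 is a new bond, and O6-H7 is a new bond. S7-H7 is lost: H7 passes from the sulfur to the terminal oxygen. C3-O1 drops to a single bond.

The comparison is of electronic energies in the gas phase; reaction energies are differences between the separate, relaxed molecules of the two sides; one set of geometries, optimised at B3LYP-D3(BJ)/def2-SVP, serves both levels.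

This step's reaction energy is -41.3 kcal/mol at B3LYP/def2-SVP and -49.6 kcal/mol at B3LYP-D3(BJ)/def2-SVP: the reaction energy shifts by -8.3 kcal/mol.

Among the 92 steps counted for this class, the median shift is -8.5 kcal/mol, with eight of ten between -9.9 kcal/mol and -7.4 kcal/mol; this step is among those counted and lies inside that span.

On a further step of the class, its reaction energy at B3LYP/def2-SVP less 8.5 kcal/mol stands for the one at B3LYP-D3(BJ)/def2-SVP; 1.4 kcal/mol is the margin, that span's farthest reach from its median; the margin is on the shift between the two levels alone, not on how accurate either level is.

On this step: -41.3 kcal/mol less 8.5 kcal/mol gives -49.8 kcal/mol; the calculation at B3LYP-D3(BJ)/def2-SVP has -49.6 kcal/mol; the two values lie 0.2 kcal/mol apart, inside the margin; without the median shift the two values lie 8.3 kcal/mol apart.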